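One look at `C1[C@H]2[N:8](CC[C@H]1NC(c1cc(c(cc1OC)N)Cl)=O)CCCC2.C([CH2:5][Cl:3])(=O)NC>>CNC(=O)[CH2:5][N@+:8]12CCCC[C@H]1C[C@H](NC(=O)c1cc(Cl)c(N)cc1OC)CC2.[Cl-:3]` and the forecaster thought of two neutral partners that would have to separate charge. In kind, the step is a halide displacement at carbon by a tertiary amine. On the left, N8 is the ring nitrogen of the substrate, and it carries three carbons. C5 is the methylene carbon of the chloroacetamide; it stands between Cl3 and the carbonyl carbon of the amide group. On the right, N8 carries four carbons and a positive charge, and Cl3 stands alone as chloride. So N8-C5 forms and C5-Cl3 breaks. The chlorine on the benzene ring of the substrate bears no label and stays where it is.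

The forecaster pictured N8 coming in at C5 from the back, opposite Cl3. It reasoned that charge must develop strongly on Cl3, so that C5-Cl3 would have to stretch well beyond its normal length. The forecaster argued that the carbonyl group beside C5 would ease the attack. It also thought that the amide hydrogen of the chloroacetamide could reach back toward the leaving chloride and help. A tertiary amine should also be a strong donor, with a large framework to carry the positive charge. Against this, the forecaster judged that the ring carbons flanking N8 would obstruct the approach to C5. That should keep N8-C5 somewhat long at the transition state. The forecaster judged that these effects would partly cancel, and it guessed a value for the barrier and for each of the two lengths.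

Now the calculation. The neural network potential OrbMol v2 gave energies and structures. The measure is gas-phase electronic energy, from the complex of both partners, unless noted.

First, the height of the step. The calculation shows a barrier that comes to 24.6 kcal/mol. The blind forecast of 22.0 kcal/mol for the barrier turned out 2.6 kcal/mol too low. A single starting conformer lies behind the barrier.

Next come the two bonds at the transition state. GFN2-xTB provided both the charges and the Wiberg bond orders. Take N8-C5 now. The product has N8-C5 of length 1.52 Å at the product end, and the saddle point has a bond order of 0.38 for N8-C5 at the saddle point alongside N8-C5 measuring 2.04 Å at the saddle. The forecast of 2.05 Å for N8-C5 came out 0.01 Å too long.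

For C5-Cl3, the reactant has a C5-Cl3 separation of 1.80 Å at the start of the path. The saddle point has a bond order of 0.47 for C5-Cl3 at the saddle point alongside C5-Cl3 measuring 2.34 Å in the transition structure. The forecast of 2.30 Å for C5-Cl3 ended up 0.04 Å too short. The potential was built to copy ωB97M-V/def2-TZVPD.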